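`c1c(C(F)(F)F)c2c(c(O)[c:7](c(n2)C(F)(F)F)[C:3]([NH:1][c:5]2[cH:4]c(C)on2)=[O:2])cc1` You asked how this amide turns. Behind geometries and energies stands a neural network potential, OrbMol v2. Start at the methyl group, which sits on a ring carbon bonded to the ring oxygen. That oxygen is bonded to the ring nitrogen, and on the other side of the methyl-bearing carbon, C4 carries its hydrogen and leads to C5. C5 stands beside the ring nitrogen and holds N1, which carries H1 and C3. C3 bears O2 and reaches C7, a member of a quinoline. C7 lies between a carbon with a hydroxyl group and a carbon with a trifluoromethyl group, and a further trifluoromethyl group sits on the benzene ring of the quinoline. No bond forms or breaks: this is a rotation about the carbon-nitrogen bond in an N-aryl amide. The moving part is C3-N1, with C5 and H1 on one end and O2 and C7 on the other.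

The drawing leaves several things open. Which group stands beside O2 at each end? Where do the groups on N1 go at the top? Does N1 stay in one plane? Does C3-N1 stretch, and does C3-C7 respond? Does C5-N1 take part? What does the crossing cost?

Take the ends first. In the first minimum C5 stands on the side of O2, and in the second minimum H1 does. At the transition state both groups on N1 lean toward O2, one on each face of the carbonyl plane. The dihedral angle O2-C3-N1-H1 is about -175° in the first minimum, 80° at the transition state and about 5° in the second minimum. In the first minimum the dihedral angle O2-C3-N1-C5 is about 5°, at the saddle point -59°, in the second minimum about -165°. Now the bonds. In the first minimum C3-N1 is 1.35 Å, at the saddle point 1.43 Å, in the second minimum 1.36 Å. C3-C7 measures 1.47 Å at the saddle, against 1.49 Å in the first minimum and 1.49 Å in the second minimum. In the first minimum the angle sum at N1 is 360°, at the saddle point about 345°, in the second minimum 360°. C5-N1 turns as well on the way. The departure from flat about C5-N1 passes from about 0° in the first minimum to about 25° at the transition state and to about 30° in the second minimum. The potential was trained to match ωB97M-V with def2-TZVPD. Now for the energies. The measure is gas-phase electronic energy, from the starting minimum, except where stated. The crossing takes a 17.5 kcal/mol barrier in electronic energy. The path started from a single starting conformer. The same crossing carries a barrier of 16.5 kcal/mol in free energy at 298 K, low modes treated after Grimme. The second minimum sits 5.5 kcal/mol above the first in electronic energy. That leaves 12.0 kcal/mol in electronic energy for the reverse step. In free energy at 298 K the end lies at 5.3 kcal/mol against the start. Only one of the two paths over the top was calculated.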